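`Clc1cccc([N:4]=[N+:8]=[N-:2])c1.C[C:6](C)=[CH2:5]`

N4-C6 forms, N2-C5 forms, N4-N8 drops to a single bond, and C6-C5 drops to a single bond. As drawn, no bond breaks outright, and both new bonds join one molecule to the other. The two partners are `[N-]=[N+]=Nc1cccc(Cl)c1` and `C=C(C)C`, the product is `CC1(C)CN=NN1c1cccc(Cl)c1`, and with labels the step is `Clc1cccc([N:4]=[N+:8]=[N-:2])c1.C[C:6](C)=[CH2:5]>>C[C:6]1(C)[N:4](c2cccc(Cl)c2)[N:8]=[N:2][CH2:5]1`.

The azide first. It is a chain of three nitrogens on a benzene ring. N4 is the nitrogen bonded to the ring, N8 is the middle one with the formal positive charge, and N2 is the terminal one with the formal negative charge. N8 and N2 are joined by a double bond in the azide as drawn, and again in the product. The benzene ring carries one chlorine, meta to the carbon that holds N4.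

The alkene is isobutene. C6 carries two methyl groups and has no hydrogen on it. C5 is the methylene end, with two hydrogens.

The product is a triazoline, a ring of five atoms that runs N4, N8, N2, C5, C6 and back to N4. N4 still holds the chlorophenyl group, which stays outside the new ring with its chlorine in the same meta position, and N4 is now bonded to three atoms: the aryl carbon, N8 and C6. Both methyl groups end up on C6, the ring carbon next to N4. C5 is still a methylene, now lying between C6 and N2. N8 and N2 carry no substituent, and the product as drawn has no formal charges.

This reaction's class has a card, which rests on 47 reactions of our own computing; each is, as drawn, a 1,3-dipolar cycloaddition of an azide to an alkene, and has a path that joins its two ends; all of them are computed here along the path that bonds the substituted carbon of the alkene to the substituted nitrogen of the azide, and pair an azide with a 1,1-disubstituted alkene. Energies are electronic energies at ωB97M-V/def2-TZVP//B3LYP-D3(BJ)/def2-SVP in the gas phase; a barrier counts from the separated molecules. Eight of ten barriers of the card lie between 16.1 kcal/mol and 21.1 kcal/mol; the median is 18.1 kcal/mol. With each member left out in turn, the median of the others misses its barrier by 2.1 kcal/mol on the mean and comes within two kcal/mol for 57% of them. Made without this reaction, the estimate is 18.1 kcal/mol. The calculation gives a barrier of 19.7 kcal/mol. That lies inside the span of the card's middle eight tenths. The estimate missed by 1.6 kcal/mol, too low; that is about as large as the card's mean error of 2.1 kcal/mol. At the saddle point, N4-C6 measures 2.15 Å to 2.27 Å in eight of ten of the card's reactions, 2.20 Å by the card's estimate and 2.27 Å in the calculation; N2-C5 measures 1.99 Å to 2.12 Å in eight of ten of the card's reactions, 2.06 Å by the card's estimate and 2.06 Å in the calculation. By how far its bonds have changed, this is an early transition state.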